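How do I read the step `[CH:1]#[N+:7][S-:5].CC[C:9](C(C)(C)C)=[O:2]>>CC[C@:9]1(C(C)(C)C)[S:5][N:7]=[CH:1][O:2]1`, and what does it tell me about a further step of the same class?

Two bonds have to be made, C1-O2 and S5-C9, and two multiple bonds each give up one link: C1-N7 goes from triple to double, and O2-C9 drops to a single bond. The step drawn here, read from left to right, is a 1,3-dipolar cycloaddition of a nitrile sulfide to a carbonyl group. The nitrile sulfide is a chain of three heavy atoms: C1 carries one hydrogen and a triple bond to N7, N7 carries the formal positive charge, and S5, at the other end, carries the formal negative charge. Its partner is an open-chain ketone, with O2 as the carbonyl oxygen and C9 as the carbonyl carbon, which bears an ethyl group and a tert-butyl group. The product is a single molecule with a five-membered ring, running C9, S5, N7, C1, O2 and back to C9. The formal charges on N7 and S5 are gone on this side. C9 now holds four different substituents, the ethyl group, the tert-butyl group, S5 and O2, and the product is drawn as one of its two mirror forms.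

Reaction energies are differences between the separate, relaxed molecules of the two sides; electronic energies in the gas phase are used throughout; the geometries come from B3LYP-D3(BJ)/def2-SVP and stay the same at both levels. The reaction energy of this step is -34.0 kcal/mol at B3LYP-D3(BJ)/def2-SVP, -40.0 kcal/mol at ωB97M-V/def2-TZVP; the shift is -6.0 kcal/mol. In this class, with 63 steps counted, the median shift is -8.3 kcal/mol, with eight of ten between -10.0 kcal/mol and -6.9 kcal/mol; this step is among those counted and lies over that span. With a further step of this class in hand, the reaction energy at ωB97M-V/def2-TZVP is estimated as the one at B3LYP-D3(BJ)/def2-SVP less 8.3 kcal/mol; 1.7 kcal/mol is the margin, as far as that span reaches from the median; that margin is on the change of level alone. This step by the rule: -34.0 kcal/mol less 8.3 kcal/mol comes to -42.3 kcal/mol, against -40.0 kcal/mol at ωB97M-V/def2-TZVP; the two values lie 2.3 kcal/mol apart, outside the margin.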